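Student: how high is the barrier of this step, when one saddle point can be quoted as several different numbers?

Start with the groups on the reacting atoms in the step as drawn, `CC(C)C[C:4]1=[CH:1][C@@H:9](C)[C:6](=[O:5])[CH2:3]1>>CC(C)C[C:4](/[CH:1]=[CH:9]\C)=[CH2:3].[C-:6]#[O+:5]`. The ring has five atoms. C4 carries the isobutyl group and is double-bonded to C1, C9 carries a methyl group, C6 is the carbonyl carbon with O5 on it, and C3 is a methylene group joining C6 to C4. C9-C6 and C3-C6 break, and C6 leaves with O5. C9-C1 rises to a double bond, C4-C3 rises to a double bond, and C1-C4 drops to a single bond.

The step drawn here, read from left to right, is a cheletropic loss of carbon monoxide from a cyclic ketone to a diene.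

The forecaster reasoned that two strong carbon-carbon single bonds must stretch before the new double bonds and the carbon-oxygen triple bond form. It reasoned that C6 must also go from a flat three-coordinate center to a one-coordinate carbon. The forecaster expected only partial conjugation in the transition state. It judged that the isobutyl and methyl groups should shift the barrier only mildly. For the reaction energy, the forecaster judged that breaking two carbon-carbon single bonds would be only partly repaid by conjugation, the opening of the ring and the stronger carbon-oxygen bond. Electronically, the whole step should cost energy.

One convention comes first: energies are given in electronic energy at ωB97M-V/def2-TZVP//B3LYP-D3(BJ)/def2-SVP in the gas phase, unless something else is named, and a barrier is counted from the reactant at its lowest located minimum. On that footing the calculation gives a 60.5 kcal/mol barrier in electronic energy above the reactant at its lowest located minimum at ωB97M-V/def2-TZVP//B3LYP-D3(BJ)/def2-SVP in the gas phase. On the barrier: the blind forecast of 48.0 kcal/mol for the barrier in electronic energy above the reactant at its lowest located minimum at ωB97M-V/def2-TZVP//B3LYP-D3(BJ)/def2-SVP in the gas phase came out 12.5 kcal/mol too low.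

Now walk through the kinds of energy. With zero-point energy included, the saddle point sits at a 58.0 kcal/mol barrier in electronic energy with zero-point energy above the reactant at its lowest located minimum at ωB97M-V/def2-TZVP//B3LYP-D3(BJ)/def2-SVP in the gas phase. Enthalpy is the next kind, and there we have a 58.4 kcal/mol barrier in enthalpy above the reactant at its lowest located minimum at ωB97M-V/def2-TZVP//B3LYP-D3(BJ)/def2-SVP in the gas phase. Free energy brings a 57.4 kcal/mol barrier in free energy (harmonic, 1 atm) above the reactant at its lowest located minimum at ωB97M-V/def2-TZVP//B3LYP-D3(BJ)/def2-SVP in the gas phase. Going from electronic energy to free energy (harmonic, 1 atm) at B3LYP-D3(BJ)/def2-SVP in the gas phase lowers the barrier, counted from the reactant at its lowest located minimum, by 3.1 kcal/mol.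

The treatment of low modes after Grimme gives each vibration an entropy between that of a harmonic oscillator and that of a free rotor, nearer the rotor the softer the vibration, while zero-point energy and enthalpy stay harmonic. With those low modes we arrive at a 57.4 kcal/mol barrier in free energy (low modes after Grimme, 1 atm) above the reactant at its lowest located minimum at ωB97M-V/def2-TZVP//B3LYP-D3(BJ)/def2-SVP in the gas phase. Going from electronic energy to free energy (low modes after Grimme, 1 atm) at B3LYP-D3(BJ)/def2-SVP in the gas phase lowers the barrier, counted from the reactant at its lowest located minimum, by 3.0 kcal/mol.

The standard state is the last thing to vary. The harmonic treatment on the molar scale gives a 57.4 kcal/mol barrier in free energy (harmonic, 1 M) above the reactant at its lowest located minimum at ωB97M-V/def2-TZVP//B3LYP-D3(BJ)/def2-SVP in the gas phase. The low-mode treatment on the molar scale gives a 57.4 kcal/mol barrier in free energy (low modes after Grimme, 1 M) above the reactant at its lowest located minimum at ωB97M-V/def2-TZVP//B3LYP-D3(BJ)/def2-SVP in the gas phase.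

Then there is the zero of the count. The minimum at the reactant end of the path is a starting point of its own, and from there, in electronic energy, the computed value is a 59.0 kcal/mol barrier in electronic energy above the minimum at the reactant end of the path at ωB97M-V/def2-TZVP//B3LYP-D3(BJ)/def2-SVP in the gas phase.

Where does the step lead? The path ends with a 23.4 kcal/mol reaction energy in electronic energy between the minima at the two ends of the path at ωB97M-V/def2-TZVP//B3LYP-D3(BJ)/def2-SVP in the gas phase. The geometry level has a 27.5 kcal/mol reaction energy in electronic energy between the minima at the two ends of the path at B3LYP-D3(BJ)/def2-SVP in the gas phase. The separated molecules show a 26.7 kcal/mol reaction energy in electronic energy between the separate, relaxed molecules of the two sides at ωB97M-V/def2-TZVP//B3LYP-D3(BJ)/def2-SVP in the gas phase. The blind forecast of 10.0 kcal/mol for the reaction energy in electronic energy between the separate, relaxed molecules of the two sides at ωB97M-V/def2-TZVP//B3LYP-D3(BJ)/def2-SVP in the gas phase came out 16.7 kcal/mol too low.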